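`C1CCC(C[S@@H+:4][SiH2-:2])C1>>C1CCC(C[S:4][SiH3:2])C1`

`COc1ccccc1C[S@@H+:4][SiH2-:2]>>COc1ccccc1C[S:4][SiH3:2]`

One class holds both reactions shown: taken from left to right as drawn, either one is a shift of a hydrogen from sulfur to silicon in the Lewis adduct of a silylene with a single thiol molecule, the second half of the insertion into the S-H bond, computed in the gas phase.

The single change between the left-hand and the right-hand structure, in the cyclopentyl member and the 2-methoxyphenyl member alike, is the seat of H4. On the left-hand side H4 is bonded to S4, S4 carries a formal positive charge, and Si2 carries a formal negative charge and two hydrogens. On the right-hand side Si2-H4 is the new bond and S4-H4 is lost; Si2 bears three hydrogens, and neither Si2 nor S4 carries a formal charge. The one group changed from one member to the other is the substituent on the methylene carbon bonded to S4: a cyclopentyl group in the cyclopentyl member, a 2-methoxyphenyl group in the 2-methoxyphenyl member. The cyclopentyl group is a saturated ring of five carbons, attached through one ring carbon. The 2-methoxyphenyl group is a benzene ring attached through one ring carbon, with a methoxy group on the adjacent ring carbon. On both sides of either reaction the group sits further off from the atoms whose bonds change: the methylene carbon lies between it and S4, and S4 lies between that carbon and Si2.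

The four numbers rest on the structures optimised at B3LYP-D3(BJ)/def2-SVP; only the level changes; the reaction energies stay electronic and in the gas phase; lower means more negative or less positive, and a lower member is named only where the two differ by more than 1.0 kcal/mol; right-hand side less left-hand side, taken between the reactant and the product, each at its lowest located minimum: that is either member's reaction energy.

At B3LYP/def2-SVP the reaction energy of the cyclopentyl member is -43.2 kcal/mol and that of the 2-methoxyphenyl member -41.6 kcal/mol: a difference of 1.6 kcal/mol, and the cyclopentyl member lies lower.

The cyclopentyl member's reaction energy at B3LYP-D3(BJ)/def2-SVP amounts to -42.3 kcal/mol, the 2-methoxyphenyl member's to -42.8 kcal/mol: too close to call, the difference being 0.5 kcal/mol.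

Subtracting the cyclopentyl member's reaction energy from the 2-methoxyphenyl member's gives the energy of a formal exchange: the 2-methoxyphenyl member's reaction forwards, the cyclopentyl member's backwards.

The cyclopentyl member's reaction energy shifts by +0.9 kcal/mol between B3LYP/def2-SVP and B3LYP-D3(BJ)/def2-SVP; the 2-methoxyphenyl member's shifts by -1.2 kcal/mol; with its sign, the difference is +1.6 kcal/mol before and -0.5 kcal/mol after the change, 2.1 kcal/mol apart.

The count for this class covers 123 pairs built from 117 reactions: one reaction energy shifts by 0.8 kcal/mol and a pair's difference by 1.1 kcal/mol (median sizes); in eight pairs out of ten the difference changes by 2.2 kcal/mol at most; ranking is possible at B3LYP/def2-SVP for 53 pairs: at B3LYP-D3(BJ)/def2-SVP the ranking comes out the same in 26, opposite in 5, too close to call in 22; this pair is one of the pairs counted for the class.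

If a further pair from the class is to be judged, no correction is applied: the difference at B3LYP/def2-SVP is taken over at B3LYP-D3(BJ)/def2-SVP, and eight times out of ten that misses by 2.2 kcal/mol or less; the lower member stays the lower in 26 of 53 pairs that can be ranked; in this class one reaction energy alone shifts no more than a difference changes: 0.8 kcal/mol against 1.1 kcal/mol in the median; agreement between the two settings is counted; the accuracy of either level is a separate matter.

The rule, applied to this pair, misses by 2.1 kcal/mol, within the 2.2 kcal/mol allowed; at B3LYP/def2-SVP the lower reaction energy belongs to the cyclopentyl member; at B3LYP-D3(BJ)/def2-SVP the call is too close.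

How often such an estimate holds was counted on some computed cases of the class; for further cases it may hold less often.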